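The ring of five atoms in which the bonds change can be read straight off the drawing: `COC(=O)[N:6]=[N+:4]=[N-:3].C[C:5](C)=[CH:2]C1CC1>>COC(=O)[N:6]1[N:4]=[N:3][C:5](C)(C)[C@H:2]1C1CC1`. It holds N6, N4 and N3 of the azide and C2 and C5 of the alkene. N6 is the nitrogen that carries the methoxycarbonyl group, N4 is the middle nitrogen with the formal plus charge, and N3 is the end nitrogen with the formal minus charge. On the alkene, C5 carries two methyl groups, while C2 carries one hydrogen and a cyclopropyl ring.

The step drawn here, read from left to right, is a 1,3-dipolar cycloaddition of an azide to an alkene.

Reading across the arrow, two new bonds close the ring. N6-C2 ties the nitrogen with the methoxycarbonyl group to the carbon with the cyclopropyl ring, and N3-C5 ties the end nitrogen to the carbon with the two methyl groups. C2-C5 drops to a single bond, and N6-N4 drops to a single bond. The cyclopropyl ring and the methoxycarbonyl group come through the drawing untouched, so the product is a ring with N6 bearing the carbonyl side chain, C5 bearing both methyl groups and C2 bearing the cyclopropyl ring.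

Anyone planning this step wants to know what it costs and what it pays, and the path can be walked from the reactant end to find out. Two notes come before the numbers: the setting, unless another is named: electronic energy, B3LYP-D3(BJ)/def2-SVP, the gas phase, with a barrier measured from the complex of the two partners. As for bonds, the bond orders are of Wiberg's kind, in the IAO basis.

Take the atoms of the two new bonds, N6-C2 and N3-C5, on the climb. 23% of the way along the stretch of the path in which the bonds change, the electronic energy at B3LYP-D3(BJ)/def2-SVP in the gas phase lies 17.2 kcal/mol above the complex of the two partners; N6-C2 measures 2.40 Å (bond order 0.14), N3-C5 measures 2.32 Å (0.19).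

Where does the transition state lie? 40% of the stretch of the path in which the bonds change lies before the transition state.

How high is that top? The calculation gives a barrier of 18.8 kcal/mol in electronic energy above the complex of the two partners at B3LYP-D3(BJ)/def2-SVP in the gas phase. Beside that stands a barrier of 24.2 kcal/mol in electronic energy above the complex of the two partners at ωB97M-V/def2-TZVP//B3LYP-D3(BJ)/def2-SVP in the gas phase.

Is this transition state early or late? Early or late is judged here by the bond orders: on average the two forming bonds have come 33% of their way at the transition state (early under 40%, late over 60%), which makes it early; the place on the way, in per cent of the stretch, is a second measure. The path has a single stage.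

Back to N6-C2 and N3-C5. 49% of the way along the stretch of the path in which the bonds change, the electronic energy at B3LYP-D3(BJ)/def2-SVP in the gas phase lies 18.1 kcal/mol above the complex of the two partners; N6-C2 measures 2.19 Å (bond order 0.34), N3-C5 measures 1.96 Å (0.50). From the point at 49% of that stretch the energy has 42.6 kcal/mol yet to fall to the minimum at the product end of the path. The step carries a -24.5 kcal/mol reaction energy in electronic energy between the minima at the two ends of the path at B3LYP-D3(BJ)/def2-SVP in the gas phase.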